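`CCC[C:8]#[N+:9][S-:2].NC(=O)[CH:4]=[CH2:6]`

The bonds to be made are C8-C6 and S2-C4, and the bonds to be reduced in order are C8-N9 and C6-C4, as drawn in `CCC[C:8]#[N+:9][S-:2].NC(=O)[CH:4]=[CH2:6]>>CCC[C:8]1=[N:9][S:2][C@H:4](C(N)=O)[CH2:6]1`. The step drawn here, read from left to right, is a 1,3-dipolar cycloaddition of a nitrile sulfide to an alkene. In the nitrile sulfide `CCC[C:8]#[N+:9][S-:2]`, C8 carries a propyl group and is joined to N9 by a triple bond. N9 carries a formal positive charge, and S2, the terminal atom, carries a formal negative charge and is bonded to N9 alone. The alkene `NC(=O)[CH:4]=[CH2:6]` is acrylamide. Its C6 is a terminal methylene carbon with two hydrogens, doubly bonded to C4, and C4 carries one hydrogen and the primary amide group, attached through the carbonyl carbon. The drawing pairs the two ends of the nitrile sulfide with the two alkene carbons in one way: C8 with the methylene end C6, and S2 with the amide-bearing C4. Nothing leaves either molecule, and every atom of the two reactants stands in the product `CCC[C:8]1=[N:9][S:2][C@H:4](C(N)=O)[CH2:6]1`. What is new in it is a five-membered ring of S2, N9, C8, C6 and C4, closed by the new bonds C8-C6 and S2-C4. C8-N9, a triple bond in the reactant, is the double bond of this ring, and C6-C4 drops to a single bond. The formal charges on N9 and S2 are gone. C8 keeps the propyl group, C6 is a ring methylene, and C4, now bonded to S2, is a new stereocentre bearing the amide group and one hydrogen.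

Both barriers are electronic energies in the gas phase, counted from the complex of the two partners, on geometries from B3LYP-D3(BJ)/def2-SVP. From the separated molecules this step's barrier at B3LYP/def2-SVP reads 7.9 kcal/mol; they first bind to a complex 7.4 kcal/mol below them, and from that complex the barriers here are counted. The depth of the complex is no sharp number here: in a double-zeta basis close partners borrow each other's basis functions, and that lowers both the complex and the transition state by a few kcal/mol against the separated molecules. 15.3 kcal/mol at B3LYP/def2-SVP, 14.2 kcal/mol at B3LYP-D3(BJ)/def2-SVP: this step's barrier moves by -1.1 kcal/mol between the two. Among the 667 steps of its class computed alike the median move is -2.7 kcal/mol; between -3.8 kcal/mol and -1.2 kcal/mol lie eight of ten: this step lies over the upper end of that span. In eight of ten or more of these steps the class's median, added to the barrier at B3LYP/def2-SVP, gave the barrier at B3LYP-D3(BJ)/def2-SVP to within 1.5 kcal/mol: on a next step of the class computed alike allow for that much. For this step the sum is 12.6 kcal/mol and the barrier at B3LYP-D3(BJ)/def2-SVP 14.2 kcal/mol: 1.6 kcal/mol apart, outside the allowance; with nothing added the two barriers lie 1.1 kcal/mol apart; this step is itself among the 667 steps counted.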